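What could the forecaster see? It had the structures, the bonds that change, the level, the medium and the question, and no number of the calculation reached it. The reaction before it was `[CH2:9]=[CH:5][c:8]1c(NS(=O)(=O)C)c(cc(CNC(=S)CCc2ccc(C(C)(C)C)cc2)c1)F.F[C:4](F)F>>c1c(ccc(c1)C(C)(C)C)CCC(NCc1cc(F)c([c:8]([CH:5][CH2:9][C:4](F)(F)F)c1)NS(C)(=O)=O)=S`.

The step is an attack of a carbon radical at the methylene end of a vinyl arene.

The drawn structures settle this much. C5 stands on ring carbon C8 and carries a double bond to the terminal carbon C9, while C4 is the radical carbon with its three fluorines. C9-C4 forms and C9-C5 drops to a single bond. In the product the unpaired electron is drawn on C5. What has to be known beyond the drawing? Two things: how high the step stands, and how long C9-C4 is at the saddle point.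

From the structures one would expect the electrophilic trifluoromethyl radical to draw electron density from the styrene-like pi system. The forecaster reasoned that this polar match should keep the intrinsic barrier low at an unhindered terminal carbon. It expected dispersion and weak electrostatic contacts to hold the radical on the large substrate. That binding should be partly lost at the directional approach to C9, so the barrier from the bound pair should exceed the barrier from separated partners by a small amount. The forecaster reasoned that trading the pi bond for a stronger sigma bond should release much energy. It expected delocalisation into the ring to stabilise the new radical. The forecaster concluded that so exothermic and low a step should have an early transition state, with C9-C4 long there.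

What stands behind the numbers has to be said before any of them is trusted. Numbers mean gas-phase electronic energy, counted from the two partners' complex. A neural network potential named OrbMol v2 gave coordinates and energies.

How high, then, is the step? The calculation arrives at a barrier that comes to 2.4 kcal/mol. The blind forecast of 3.0 kcal/mol for the barrier came out 0.6 kcal/mol too high. A single arrangement and conformer of the partners was followed, and a lower one is not ruled out.

What is the balance of the step as a whole? Next comes a -43.1 kcal/mol reaction energy between the path's two minima.

And the bonds themselves? The vinyl double bond appears with C9-C5 of length 1.33 Å at the reactant end, C9-C5 at 1.34 Å in the transition state and C9-C5 at 1.49 Å at the end of the path. Does the bond to the ring differ between the structures? The optimised geometries have C5-C8 at 1.47 Å at the start of the path, C5-C8 at 1.47 Å at the saddle point and C5-C8 at 1.41 Å at the path's end.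

That leaves the new bond, where the computed structures show C9-C4 measuring 1.52 Å at the product end of the path and C9-C4 at 2.49 Å in the transition structure. The forecast of 2.40 Å for C9-C4 proved 0.09 Å too short. The potential was fitted to ωB97M-V in def2-TZVPD.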